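`O=[c:5]1[o:4][c:8](-c2cccc(-c3cccnc3)c2)[n:3][s:6]1`

The question is how high the barrier of this step is, and how its number depends on the starting point of the count, the level of theory and the medium.

C8 carries a benzene ring, and that ring bears a pyridyl ring in the meta position. C8 is bonded to N3 inside a five-membered ring. S6 links N3 to the carbonyl carbon C5, and O4 links C5 back to C8. The step as drawn is `O=[c:5]1[o:4][c:8](-c2cccc(-c3cccnc3)c2)[n:3][s:6]1>>O=[C:5]=[O:4].c1cncc(-c2cccc([C:8]#[N+:3][S-:6])c2)c1`. As drawn, from left to right, this step is a loss of carbon dioxide from a 1,3,4-oxathiazol-2-one to a nitrile sulfide. The bonds C8-O4 and S6-C5 break. On the product side, C8 and N3 share a triple bond, S6 carries the negative charge, and C5 is doubly bonded to O4.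

What would one expect from these structures alone? The forecaster reasoned that this ring would need heating well above room temperature. The forecaster judged the aryl group on C8 to be a mild stabiliser and nothing more. The forecaster reasoned that the meta link would leave the pyridyl ring only a weak pull. The nitrile sulfide should be a high-energy dipole. The forecaster argued that the new pi bonds would only partly repay the two ring bonds lost. The step should then be uphill in electronic energy.

A figure for the climb needs a convention. Unless something else is named, an energy here is an electronic energy at ωB97M-V/def2-TZVP on geometries from B3LYP-D3(BJ)/def2-SVP in the gas phase, and a barrier is counted from the reactant at its lowest located minimum. The calculation finds a barrier of 42.0 kcal/mol in electronic energy above the reactant at its lowest located minimum at ωB97M-V/def2-TZVP//B3LYP-D3(BJ)/def2-SVP in the gas phase. The blind forecast of 33.0 kcal/mol for the barrier in electronic energy above the reactant at its lowest located minimum at ωB97M-V/def2-TZVP//B3LYP-D3(BJ)/def2-SVP in the gas phase lies 9.0 kcal/mol under the calculated value.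

The path itself opens at a minimum, and a count from there comes out as a barrier of 42.0 kcal/mol in electronic energy above the minimum at the reactant end of the path at ωB97M-V/def2-TZVP//B3LYP-D3(BJ)/def2-SVP in the gas phase.

Next comes the level of theory. Keeping the structures of the saddle point and of the minima on both sides as B3LYP-D3(BJ)/def2-SVP gave them, the barrier in electronic energy above the reactant at its lowest located minimum in the gas phase is 34.2 kcal/mol at B3LYP-D3(BJ)/def2-SVP, 33.6 kcal/mol at B3LYP-D3(BJ)/def2-TZVP, 41.7 kcal/mol at M06-2X/6-31G(d), 41.0 kcal/mol at ωB97X-D/def2-SVP and 42.0 kcal/mol at ωB97M-V/def2-TZVP. Each of these levels can then be set against the level of the geometries. For the first comparison, in electronic energy in the gas phase, the change from B3LYP-D3(BJ)/def2-SVP to B3LYP-D3(BJ)/def2-TZVP//B3LYP-D3(BJ)/def2-SVP moves the barrier, counted from the reactant at its lowest located minimum, by 0.6 kcal/mol, which counts as about the same. For the second, in electronic energy in the gas phase, the change from B3LYP-D3(BJ)/def2-SVP to M06-2X/6-31G(d)//B3LYP-D3(BJ)/def2-SVP raises the barrier, counted from the reactant at its lowest located minimum, by 7.5 kcal/mol. For the third, in electronic energy in the gas phase, the change from B3LYP-D3(BJ)/def2-SVP to ωB97X-D/def2-SVP//B3LYP-D3(BJ)/def2-SVP raises the barrier, counted from the reactant at its lowest located minimum, by 6.8 kcal/mol.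

The medium is the last thing varied, through four continuum treatments. In the first case, going from the gas phase to a conductor-like polarizable continuum model of acetonitrile at B3LYP-D3(BJ)/def2-SVP, in electronic energy, lowers the barrier, counted from the reactant at its lowest located minimum, by 1.2 kcal/mol. In the second, going from the gas phase to the SMD (solvation model based on density) continuum model of acetonitrile at B3LYP-D3(BJ)/def2-SVP, in electronic energy, lowers the barrier, counted from the reactant at its lowest located minimum, by 1.6 kcal/mol. In the third, going from the gas phase to a conductor-like polarizable continuum model of toluene at B3LYP-D3(BJ)/def2-SVP, in electronic energy, moves the barrier, counted from the reactant at its lowest located minimum, by 0.6 kcal/mol, which counts as about the same. In the fourth, going from the gas phase to the SMD (solvation model based on density) continuum model of toluene at B3LYP-D3(BJ)/def2-SVP, in electronic energy, moves the barrier, counted from the reactant at its lowest located minimum, by 0.9 kcal/mol, which counts as about the same.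

That leaves the place where the step leads. The path closes with a reaction energy in electronic energy between the minima at the two ends of the path at ωB97M-V/def2-TZVP//B3LYP-D3(BJ)/def2-SVP in the gas phase that comes to 17.7 kcal/mol. The same path has a reaction energy in electronic energy between the minima at the two ends of the path at B3LYP-D3(BJ)/def2-SVP in the gas phase that comes to 8.8 kcal/mol. The step also has a reaction energy in electronic energy between the separate, relaxed molecules of the two sides at ωB97M-V/def2-TZVP//B3LYP-D3(BJ)/def2-SVP in the gas phase that comes to 22.1 kcal/mol. The blind forecast of 12.0 kcal/mol for the reaction energy in electronic energy between the separate, relaxed molecules of the two sides at ωB97M-V/def2-TZVP//B3LYP-D3(BJ)/def2-SVP in the gas phase lies 10.1 kcal/mol under the calculated value.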